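`CC[C:1]([CH:8]=[CH2:2])=[CH2:7].NC(=O)[CH:9]=[CH2:3]`

Two bonds have to be made in this step, C2-C9 and C7-C3, and no bond is broken outright. The diene `CC[C:1]([CH:8]=[CH2:2])=[CH2:7]` carries an ethyl group on C1, and its termini are C2 and C7. The alkene partner `NC(=O)[CH:9]=[CH2:3]` carries a primary amide group on C9, with C3 as its unsubstituted end. As drawn, C2-C8 drops to a single bond, C1-C7 drops to a single bond and C9-C3 drops to a single bond, while C8-C1 rises to a double bond. The product `CC[C:1]1=[CH:8][CH2:2][C@@H:9](C(N)=O)[CH2:3][CH2:7]1` is a six-membered carbocycle with the amide group on C9.

At the saddle point the reacting atoms form a ring of six atoms; the arrangement is endo and the diene is s-cis. The saddle point and the minima on both sides were optimised at B3LYP-D3(BJ)/def2-SVP in the gas phase, and every other level discussed below is a single point on those structures.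

What this case can show is limited to one matter. How high is the barrier of this step at the geometry's own level, and what does each of the other levels give for it? By how much does each differ from the geometry's own level, and in which direction?

A convention comes before any energy: barriers are counted from the separated molecules; unless something else is named they are given in electronic energy, in the gas phase, at B3LYP-D3(BJ)/def2-SVP. For the optimisation level itself, the calculation finds a 9.1 kcal/mol barrier in electronic energy above the separated molecules at B3LYP-D3(BJ)/def2-SVP in the gas phase. Without the dispersion term, on the same basis set, one obtains a 19.4 kcal/mol barrier in electronic energy above the separated molecules at B3LYP/def2-SVP//B3LYP-D3(BJ)/def2-SVP in the gas phase. With the other basis set the result is a 19.3 kcal/mol barrier in electronic energy above the separated molecules at B3LYP/6-31G(d)//B3LYP-D3(BJ)/def2-SVP in the gas phase. Next in the series comes a 12.3 kcal/mol barrier in electronic energy above the separated molecules at M06-2X/6-31G(d)//B3LYP-D3(BJ)/def2-SVP in the gas phase. A further single point yields a 7.8 kcal/mol barrier in electronic energy above the separated molecules at PBE0-D3(BJ)/def2-SVP//B3LYP-D3(BJ)/def2-SVP in the gas phase. The remaining level returns a 17.5 kcal/mol barrier in electronic energy above the separated molecules at ωB97X-D/def2-TZVP//B3LYP-D3(BJ)/def2-SVP in the gas phase.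

The reaction energies are a separate matter. The optimisation level gives a reaction energy of -47.9 kcal/mol in electronic energy between the separate, relaxed molecules of the two sides at B3LYP-D3(BJ)/def2-SVP in the gas phase. The other levels are taken in the order used above, beginning with a reaction energy of -39.1 kcal/mol in electronic energy between the separate, relaxed molecules of the two sides at B3LYP/def2-SVP//B3LYP-D3(BJ)/def2-SVP in the gas phase. It is accompanied by a reaction energy of -39.5 kcal/mol in electronic energy between the separate, relaxed molecules of the two sides at B3LYP/6-31G(d)//B3LYP-D3(BJ)/def2-SVP in the gas phase. Then come a reaction energy of -53.0 kcal/mol in electronic energy between the separate, relaxed molecules of the two sides at M06-2X/6-31G(d)//B3LYP-D3(BJ)/def2-SVP in the gas phase and a reaction energy of -58.3 kcal/mol in electronic energy between the separate, relaxed molecules of the two sides at PBE0-D3(BJ)/def2-SVP//B3LYP-D3(BJ)/def2-SVP in the gas phase. The series closes with a reaction energy of -48.1 kcal/mol in electronic energy between the separate, relaxed molecules of the two sides at ωB97X-D/def2-TZVP//B3LYP-D3(BJ)/def2-SVP in the gas phase.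

There remain the shifts of the barrier against the geometry's own level, again in that order. In electronic energy in the gas phase, the change from B3LYP-D3(BJ)/def2-SVP to B3LYP/def2-SVP//B3LYP-D3(BJ)/def2-SVP raises the barrier, counted from the separated molecules, by 10.3 kcal/mol. In electronic energy in the gas phase, the change from B3LYP-D3(BJ)/def2-SVP to B3LYP/6-31G(d)//B3LYP-D3(BJ)/def2-SVP raises the barrier, counted from the separated molecules, by 10.3 kcal/mol. In electronic energy in the gas phase, the change from B3LYP-D3(BJ)/def2-SVP to M06-2X/6-31G(d)//B3LYP-D3(BJ)/def2-SVP raises the barrier, counted from the separated molecules, by 3.3 kcal/mol. In electronic energy in the gas phase, the change from B3LYP-D3(BJ)/def2-SVP to PBE0-D3(BJ)/def2-SVP//B3LYP-D3(BJ)/def2-SVP lowers the barrier, counted from the separated molecules, by 1.3 kcal/mol. In electronic energy in the gas phase, the change from B3LYP-D3(BJ)/def2-SVP to ωB97X-D/def2-TZVP//B3LYP-D3(BJ)/def2-SVP raises the barrier, counted from the separated molecules, by 8.4 kcal/mol.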